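Bonds to make in `FC(F)(F)c1cccc([N:3]=[N+:9]=[N-:4])c1.C[C:2]#[C:1]Br>>C[c:2]1[n:4][n:9][n:3](-c2cccc(C(F)(F)F)c2)[c:1]1Br`: N3-C1 and N4-C2, two new bonds between two molecules, and no bond drawn as breaking outright. As drawn, from left to right, this step is a 1,3-dipolar cycloaddition of an azide to an alkyne. The azide is an aryl azide: a benzene ring carrying a trifluoromethyl group and, meta to it, the three-nitrogen chain N3, N9, N4. N3 is the nitrogen attached to the benzene ring, N9 is the middle nitrogen with a formal plus charge, and N4 is the terminal nitrogen with a formal minus charge. The alkyne is a bromoalkyne of three carbons: C1 and C2 share the triple bond, C1 carries the bromine, and C2 carries the methyl group. The pairing as drawn: N3, the nitrogen with the aryl group, bonds to C1, the carbon with the bromine, and N4, the open end of the azide, bonds to C2, the carbon with the methyl group. C1-C2 is a triple bond in the alkyne and a ring bond in the product; N3-N9 and N9-N4 are double bonds in the azide and ring bonds in the product. New in the product is a five-membered ring of three nitrogens and two carbons, with no formal charges left on the nitrogens; N3 bears the aryl group, C1 the bromine, C2 the methyl group. B3LYP-D3(BJ)/def2-SVP, gas phase, for energies, geometries and harmonic frequencies alike; in this class two molecules meet at the saddle point, and both barriers count from the separated molecules. The zero-point energy is the vibrational energy left at absolute zero; the saddle point's share less the starting point's is added to the electronic barrier. With zero-point energy the barrier of this step reads 15.9 kcal/mol, in electronic energy 15.3 kcal/mol: they differ by the correction, +0.6 kcal/mol. Counted over 177 of the class's steps, the correction has a median of +0.7 kcal/mol; the middle four fifths reach from +0.5 kcal/mol to +0.9 kcal/mol; the step told here lies inside that range. Adding 0.7 kcal/mol to the electronic barrier of each of these steps gave the one with zero-point energy to within 0.2 kcal/mol in at least four cases in five: the margin to keep. Here: 16.0 kcal/mol by the sum, 15.9 kcal/mol by the calculation: 0.1 kcal/mol apart, inside the margin.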